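Before any number, what stands on the page? The step as drawn is `C[C:5]1(C)[C:2](c2ccccc2Cl)=[CH:9][CH2:1][S:6]1(=O)=O>>C[C:5](C)=[C:2](c1ccccc1Cl)[CH:9]=[CH2:1].O=[S:6]=O`. The reactant is a five-membered ring that holds one sulfur atom. S6 carries two oxygen atoms and has a carbon neighbour on each side. C5 bears two methyl groups, and C1 is a methylene carbon. C2, bonded to C5, bears an ortho-chlorophenyl group, and C2 is double-bonded to C9, which is joined to C1.

As drawn, from left to right, this step is a cheletropic loss of sulfur dioxide from a 3-sulfolene to a diene.

The drawing settles which bonds have to change. C5-S6 and C1-S6 break. C5-C2 rises to a double bond, C9-C1 rises to a double bond, and C2-C9 drops to a single bond. The drawing leaves the cost open. How high is the saddle point between the two ends of this step? And when somebody quotes "the barrier", which kind of energy is meant, and where does the count begin? Those two questions have to be answered before the figure can be trusted.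

What follows is electronic energy at ωB97M-V/def2-TZVP on geometries from B3LYP-D3(BJ)/def2-SVP in the gas phase, with each barrier counted from the reactant at its lowest located minimum, wherever nothing else is named.

On that convention, the step has a 34.0 kcal/mol barrier above the reactant at its lowest located minimum, in electronic energy at ωB97M-V/def2-TZVP//B3LYP-D3(BJ)/def2-SVP in the gas phase.

Is a bare electronic energy the whole answer? The vibrations have to be asked about next, and with their zero-point energy the step has a 31.9 kcal/mol barrier above the reactant at its lowest located minimum, in electronic energy with zero-point energy at ωB97M-V/def2-TZVP//B3LYP-D3(BJ)/def2-SVP in the gas phase. Enthalpy is the next kind to check, and the calculation places the step at a 32.3 kcal/mol barrier above the reactant at its lowest located minimum, in enthalpy at ωB97M-V/def2-TZVP//B3LYP-D3(BJ)/def2-SVP in the gas phase.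

The free energy of activation is the free energy of the transition state minus that of the reactant, the quantity that enters a rate expression. For this step the calculation arrives at a 31.5 kcal/mol barrier above the reactant at its lowest located minimum, in free energy (harmonic, 1 atm) at ωB97M-V/def2-TZVP//B3LYP-D3(BJ)/def2-SVP in the gas phase. What about the low modes, the part a sceptic trusts the least? Their treatment brings a 31.3 kcal/mol barrier above the reactant at its lowest located minimum, in free energy (low modes after Grimme, 1 atm) at ωB97M-V/def2-TZVP//B3LYP-D3(BJ)/def2-SVP in the gas phase.

And the standard state? With the harmonic treatment, the other standard state brings a 31.5 kcal/mol barrier above the reactant at its lowest located minimum, in free energy (harmonic, 1 M) at ωB97M-V/def2-TZVP//B3LYP-D3(BJ)/def2-SVP in the gas phase. With the low modes handled as in the previous figure, it brings a 31.3 kcal/mol barrier above the reactant at its lowest located minimum, in free energy (low modes after Grimme, 1 M) at ωB97M-V/def2-TZVP//B3LYP-D3(BJ)/def2-SVP in the gas phase.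

That leaves the starting point of the count. One molecule enters this step, so there are no two partners to separate. The path itself has a minimum at its reactant end, and that minimum needs checking as a zero of its own. From there the step has a 34.0 kcal/mol barrier above the minimum at the reactant end of the path, in electronic energy at ωB97M-V/def2-TZVP//B3LYP-D3(BJ)/def2-SVP in the gas phase.

Where does the step lead? The drawing gives the diene and sulfur dioxide, and the cost of reaching them is the last thing to ask for.

The path shows a reaction energy of 2.2 kcal/mol between the minima at the two ends of the path, in electronic energy at B3LYP-D3(BJ)/def2-SVP in the gas phase.

The step has a reaction energy of 15.0 kcal/mol between the minima at the two ends of the path, in electronic energy at ωB97M-V/def2-TZVP//B3LYP-D3(BJ)/def2-SVP in the gas phase.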